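Which bonds change in `O=c1o[cH:2][cH:8][cH:5][cH:3]1.CC(=O)O[CH:6]=[CH2:1]>>CC(=O)O[C@H:6]1[C@@H:3]2C(=O)O[C@@H:2]([CH:8]=[CH:5]2)[CH2:1]1`, and where does this step stand within its class?

The step drawn here, read from left to right, is a Diels-Alder reaction of a 2-pyrone with an alkene.

Each reacting carbon of the pyrone carries one hydrogen; C2 is bonded to the ring oxygen, and C3 to the ring carbonyl carbon. On the alkene, vinyl acetate, C6 bears the acetoxy group and one hydrogen, and C1 is a methylene end. The pyrone is a six-membered lactone ring, drawn with the double bonds C2-C8 and C3-C5 and the single bond C5-C8. The product side holds one molecule, a bicyclic lactone. Two bonds form: C3-C6 joins the ring carbon beside the carbonyl carbon to the carbon with the acetoxy group, and C2-C1 joins the ring carbon beside the ring oxygen to the methylene end. C2 and C3 are now bridgeheads, linked by three bridges: the ring oxygen with the carbonyl carbon, the pair C8 and C5, and the pair C1 and C6. Three double bonds are gone: C2-C8, C3-C5 and C6-C1 each drops to a single bond. C5-C8 rises to a double bond. In the product, C6 holds the acetoxy group, one hydrogen, C1 and C3, and C1 is a ring methylene between C2 and C6.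

Only the level of the energy changes: the geometries are those of B3LYP-D3(BJ)/def2-SVP; reaction energies are differences between the separate, relaxed molecules of the two sides; all energies are electronic energies in the gas phase. This step's reaction energy is -17.8 kcal/mol at B3LYP/def2-SVP and -26.1 kcal/mol at B3LYP-D3(BJ)/def2-SVP: a shift of -8.3 kcal/mol. Within the class, over 317 counted steps, the median shift is -10.4 kcal/mol and eight of ten fall between -12.2 kcal/mol and -8.8 kcal/mol; this step is among those counted and lies over that span. On a further step of the class, the class's rule gives its reaction energy at B3LYP-D3(BJ)/def2-SVP as the one at B3LYP/def2-SVP less 10.4 kcal/mol; the margin is 1.8 kcal/mol, as far as that span reaches from the median; the margin tells how well the one level can stand in for the other in this class, not how accurate either is. For this step the rule yields -17.8 kcal/mol less 10.4 kcal/mol, that is -28.2 kcal/mol; at B3LYP-D3(BJ)/def2-SVP the calculation gives -26.1 kcal/mol; 2.1 kcal/mol apart, outside the margin.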